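`C[C:5](C)=[N+:9](C(F)F)[BH3-:8]`

Question: which bonds change in this step, and how far apart do its two reaction energies lie?

Two methyl groups sit on C5 and a difluoromethyl group sits on N9 in the reactant `C[C:5](C)=[N+:9](C(F)F)[BH3-:8]`, where B8 carries three hydrogens, H8 among them, and the product is `C[CH:5](C)[N:9](C(F)F)[BH2:8]`. As drawn, from left to right, this step is a hydride shift from boron to carbon in the Lewis adduct of a borane and an imine. The step starts from the Lewis adduct of the borane and the imine, and the B-N bond stays; the saddle point and the path are computed here for that adduct alone, in the gas phase.

The reactant is one molecule, with a positive formal charge on N9 and a negative formal charge on B8. The product is also one molecule, and it carries no formal charge at any atom. On the product side one bond is new, C5-H8. One bond is gone, B8-H8, so the hydrogen H8 that stood on boron now stands on carbon. C5-N9 drops to a single bond. With H8 in place, C5 and its two methyl groups make up an isopropyl group on N9. B8 ends with two hydrogens, where the reactant has three.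

Both reaction energies are taken between the reactant and the product, each at its lowest located minimum, the reactant side's energy being taken off the product side's; the level is B3LYP-D3(BJ)/def2-SVP in the gas phase, for geometries and harmonic frequencies too; the class is one in which one molecule becomes another. The correction of this step is +2.9 kcal/mol: its reaction energy is -28.8 kcal/mol in electronic energy and -25.9 kcal/mol with zero-point energy. Every vibration keeps some energy even at absolute zero, its zero-point energy; no molecule is gained or lost here, so the correction reflects stiffer or softer vibrations, not more or fewer of them. Over 14,077 computed steps of every class in which one molecule becomes another (up to 26 non-hydrogen atoms), the corrections centre on a median of 0.0 kcal/mol, with four in five between -0.9 kcal/mol and +1.8 kcal/mol; so a step of no known class is estimated by its electronic reaction energy unchanged, with 1.8 kcal/mol as the margin. Counting this class alone, 90 steps give a median correction of +1.8 kcal/mol, four in five between +1.1 kcal/mol and +2.8 kcal/mol; this step's own correction lies over that range. On a further step of the class the estimate of the reaction energy with zero-point energy is its electronic reaction energy plus 1.8 kcal/mol, give or take 1.0 kcal/mol (how far that range reaches from its median); it is the correction's spread that the margin measures: how accurate the reaction energy is at this level is another matter. On this step the coarser rule adds nothing: -28.8 kcal/mol against -25.9 kcal/mol computed, 2.9 kcal/mol apart, outside the coarser rule's margin of 1.8 kcal/mol. With the class's median instead, -28.8 kcal/mol plus 1.8 kcal/mol makes -27.0 kcal/mol, 1.1 kcal/mol away from the computed -25.9 kcal/mol, outside the class's margin of 1.0 kcal/mol; on this step the class's rule is the closer of the two.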